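Two bonds to track in `CO[C:2](=O)[C@:4]1(C)[CH:6]=[CH:9][C:1](COC(C)=O)=[CH:7]1>>CO[C:2](=O)[C@@H:7]1[C:4](C)=[CH:6][CH:9]=[C:1]1COC(C)=O`: C2-C7 has to form and C2-C4 has to break. C2 is the ester carbonyl carbon, and it starts on C4, the ring carbon that also carries the methyl group. The drawn ring has five carbons. Going round it from C4 one meets C6, C9, C1 and C7. C7 starts with one hydrogen and ends up holding the ester group as well. C1 carries the acetoxymethyl group, drawn alike on both sides. The drawing also moves the double bonds: C4-C6 rises to a double bond and C1-C9 rises to a double bond, while C7-C1 drops to a single bond and C9-C6 drops to a single bond.

The step drawn here, read from left to right, is a [1,5]-sigmatropic shift of an acyl group around a cyclopentadiene ring.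

What is open: how high is the saddle point above the reactant? Does that height stay one number when the kind of energy is changed? And from which minimum does the count start?

The convention comes in here: barriers are counted from the reactant at its lowest located minimum; unless something else is named they are given in electronic energy, in the gas phase, at ωB97M-V/def2-TZVP//B3LYP-D3(BJ)/def2-SVP. The shift faces a barrier in electronic energy above the reactant at its lowest located minimum at ωB97M-V/def2-TZVP//B3LYP-D3(BJ)/def2-SVP in the gas phase that comes to 26.8 kcal/mol.

Now the kinds of energy, one at a time. With zero-point energy the saddle point stands at a barrier in electronic energy with zero-point energy above the reactant at its lowest located minimum at ωB97M-V/def2-TZVP//B3LYP-D3(BJ)/def2-SVP in the gas phase that comes to 25.8 kcal/mol. Enthalpy is the next kind, with a barrier in enthalpy above the reactant at its lowest located minimum at ωB97M-V/def2-TZVP//B3LYP-D3(BJ)/def2-SVP in the gas phase that comes to 25.4 kcal/mol. For free energy the calculation gives a barrier in free energy (harmonic, 1 atm) above the reactant at its lowest located minimum at ωB97M-V/def2-TZVP//B3LYP-D3(BJ)/def2-SVP in the gas phase that comes to 28.3 kcal/mol. With the treatment of the low modes changed, the saddle point has a barrier in free energy (low modes after Grimme, 1 atm) above the reactant at its lowest located minimum at ωB97M-V/def2-TZVP//B3LYP-D3(BJ)/def2-SVP in the gas phase that comes to 26.8 kcal/mol.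

For a dissolved species, the standard state of a free energy is the reference concentration at which its chemical potential is quoted, conventionally a molar one and not a gas pressure. On that scale the harmonic count is a barrier in free energy (harmonic, 1 M) above the reactant at its lowest located minimum at ωB97M-V/def2-TZVP//B3LYP-D3(BJ)/def2-SVP in the gas phase that comes to 28.3 kcal/mol. The low-mode count on the same scale stands as a barrier in free energy (low modes after Grimme, 1 M) above the reactant at its lowest located minimum at ωB97M-V/def2-TZVP//B3LYP-D3(BJ)/def2-SVP in the gas phase that comes to 26.8 kcal/mol.

Then the starting point. So far every count has started from the reactant at its lowest located minimum. The path has a reactant-end minimum of its own. The saddle point has a barrier in electronic energy above the minimum at the reactant end of the path at ωB97M-V/def2-TZVP//B3LYP-D3(BJ)/def2-SVP in the gas phase that comes to 26.5 kcal/mol.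

Where does the step lead? The step has a reaction energy of -8.1 kcal/mol in electronic energy between the minima at the two ends of the path at B3LYP-D3(BJ)/def2-SVP in the gas phase. The path shows a reaction energy of -5.6 kcal/mol in electronic energy between the minima at the two ends of the path at ωB97M-V/def2-TZVP//B3LYP-D3(BJ)/def2-SVP in the gas phase.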